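At the reactant end of the path there are two separate molecules, and I read them the way I read any scheme on a whiteboard: what is attached to what, and what has to connect. The labelled step is `CC(=O)/[CH:7]=[S+:1]/[O-:5].COC(=O)[C:2]#[C:4]C(F)(F)F>>COC(=O)[C:2]1=[C:4](C(F)(F)F)[C@@H:7](C(C)=O)[S:1][O:5]1`. The step drawn here, read from left to right, is a 1,3-dipolar cycloaddition of a sulfine (a thiocarbonyl oxide) to an alkyne. This sulfine has two forms, and this step starts from the one with the larger group on carbon across from the oxygen; its barrier and reaction energy count from that form alone.

Take the sulfine. C7 carries one hydrogen and the acetyl group, and it is double-bonded to S1. S1 carries the formal plus charge and is joined to O5, which carries the formal minus charge. Now the alkyne. C2 carries the methyl ester group, C4 carries the trifluoromethyl group, and a triple bond joins them.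

Comparing the two sides of the arrow, two bonds form: C7-C4 and O5-C2. That closes a five-membered ring of C2, C4, C7, S1 and O5, and the formal charges are gone. In that ring C7-S1 is drawn as a single bond and C4-C2 as a double bond. S1 is joined to C7 and O5 on both sides of the arrow. C7 has become a stereocentre holding its hydrogen, the acetyl group, S1 and C4. The acetyl group, the ester group and the trifluoromethyl group keep their own connections throughout the drawing.

That is what the structures tell me; heights and distances have to come from the calculation. What follows is electronic energy at B3LYP-D3(BJ)/def2-SVP in the gas phase, with each barrier counted from the complex of the two partners, wherever nothing else is named. Likewise, by bond order is meant the Wiberg bond order in the IAO basis. The path runs in one stage.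

Where does the transition state lie? The transition state lies at 42% of the stretch of the path in which the bonds change. The pairs to look at there are C7 with C4 and O5 with C2. 42% of the way along the stretch of the path in which the bonds change, the electronic energy at B3LYP-D3(BJ)/def2-SVP in the gas phase lies 16.2 kcal/mol above the complex of the two partners; C7-C4 measures 2.19 Å (bond order 0.36), O5-C2 measures 2.15 Å (0.29).

How high is that climb? The calculation gives a barrier that comes to 16.2 kcal/mol in electronic energy above the complex of the two partners at B3LYP-D3(BJ)/def2-SVP in the gas phase. Beside it stands a barrier that comes to 23.0 kcal/mol in electronic energy above the complex of the two partners at ωB97M-V/def2-TZVP//B3LYP-D3(BJ)/def2-SVP in the gas phase.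

And how far have the forming bonds come at that saddle point? At the transition state the two forming bonds stand, on average, at 30% of their change in bond order; under 40% counts as early and over 60% as late, so it is early; the per cent of the stretch measures something else, the place on the way.

Past the saddle point, the atoms to check again are C7 and C4, then O5 and C2, near the close of the stretch. 97% of the way along the stretch of the path in which the bonds change, the electronic energy at B3LYP-D3(BJ)/def2-SVP in the gas phase lies 31.4 kcal/mol below the complex of the two partners; C7-C4 measures 1.60 Å (bond order 0.95), O5-C2 measures 1.40 Å (1.04). From the point at 97% of that stretch the energy has 25.1 kcal/mol yet to fall to the minimum at the product end of the path. The step as a whole carries a reaction energy of -56.5 kcal/mol in electronic energy between the minima at the two ends of the path at B3LYP-D3(BJ)/def2-SVP in the gas phase. The def2-SVP basis is too small for the bonds of oxidised sulfur. With the geometries unchanged, a better level, ωB97M-V/def2-TZVP, gives this step a reaction energy of -49.5 kcal/mol.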